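How far along its path does the saddle point of this step lie, and does the step go with the others of its class?

Let us take it slowly, starting from what is drawn: `[BH3-:5][NH3+:1].C[C:4](C)=[N:8]c1cccc(C#N)c1>>[BH2:5][NH2:1].C[CH:4](C)[NH:8]c1cccc(C#N)c1`. On the left stand two molecules. In the first, `[BH3-:5][NH3+:1]`, boron B5 and nitrogen N1 are bonded to each other, and each of them carries three hydrogens besides that bond. The drawing puts a formal negative charge on B5 and a formal positive charge on N1. Among those hydrogens, H5 sits on B5 and H1 sits on N1. The second molecule, `C[C:4](C)=[N:8]c1cccc(C#N)c1`, is an imine. Its carbon C4 bears two methyl groups and a double bond to N8, and it carries no hydrogen. N8 carries no hydrogen either, and its one substituent is a benzene ring. That six-membered ring bears a cyano group at the meta position, counted from the ring carbon bonded to N8.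

As drawn, from left to right, this step is a transfer of two hydrogens from an amine borane to an imine.

Now follow the named atoms across the arrow. H5 starts on B5 and ends on C4: B5-H5 breaks, and H5-C4 forms. H1 starts on N1 and ends on N8: H1-N1 breaks, and H1-N8 forms. That makes two bonds that form and two that break, all in the same step. C4-N8 drops to a single bond. In the product `C[CH:4](C)[NH:8]c1cccc(C#N)c1`, C4 carries its two methyl groups and the former H5, while N8 carries the former H1 and the ring, and the cyano group stands where it stood. In the other product, `[BH2:5][NH2:1]`, B5 and N1 are still bonded to each other, each with two hydrogens, and the formal charges of the drawing are gone. Your question now comes down to this: at the saddle point, how far have those four forming and breaking bonds come?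

A bond's progress is the share made of its change in Wiberg bond order from end to end of the path; the energies, electronic, in the gas phase, at B3LYP-D3(BJ)/def2-SVP, count from the complex of the two partners. This step's barrier is 18.9 kcal/mol and its reaction energy -22.4 kcal/mol. At the saddle point H1-N8 measures 1.32 Å (bond order 0.41), H5-C4 measures 1.50 Å (bond order 0.34), H1-N1 measures 1.26 Å (bond order 0.49) and B5-H5 measures 1.35 Å (bond order 0.58). At the saddle point the four forming and breaking bonds have come 39% of their way on the mean; its class, 36 steps computed alike, has a median of 38%, with eight of ten from 36% to 41%: this step lies inside that span. Halved at the median of their reaction energies, -19.1 kcal/mol, these steps show a median of 38% at the saddle points of the more downhill half and of 38% in the other half: within a point of each other: in this class the two halves do not part; this step is of the more downhill half. Three classes computed alike, in the order of their median reaction energies, each with that median and with the median of how far the bonds have come at its saddle points: 123 steps of the kind a 1,3-dipolar cycloaddition of an azomethine ylide to an alkyne: -67.2 kcal/mol, 21%; this step's own class, 36 steps: -19.1 kcal/mol, 38%; 210 steps of the kind a Diels-Alder reaction of an azine with an alkene: -7.0 kcal/mol, 42%. On a next step of this step's class allow for 3 points to either side of the class's median: eight of ten or more of its steps lie within that. At the more reliable ωB97M-V/def2-TZVP the median reaction energy for the Diels-Alder reaction of an azine with an alkene would be about -13 kcal/mol in place of -7.0 kcal/mol.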